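`O(c1c(OC)c(OC)[cH:7][c:9](-[c:12]2[n:11]c[cH:5][n:4]2-[c:10]2[cH:8]ccc3ccc[cH:2][c:3]32)c1)C`

Start with the rings, as your question about this turn depends on them: an imidazole ring is bonded through N4 to C10 of a naphthalene, and through C12 to C9 of a trimethoxyphenyl ring. Here is the drawing: `O(c1c(OC)c(OC)[cH:7][c:9](-[c:12]2[n:11]c[cH:5][n:4]2-[c:10]2[cH:8]ccc3ccc[cH:2][c:3]32)c1)C`

The moving part is the bond N4-C10. No bond forms or breaks: this is a turn about the bond linking two aromatic rings, through the flat form. Next to the axis, C5 bears a hydrogen, C12 bears an aryl ring, C8 bears a hydrogen and C3 belongs to a fused ring. The origin of both energies and geometries is OrbMol v2, a neural network potential. In the flat form C12 lines up with C8, and C5 with C3. Only this passage was computed, not the one that brings C12 past C3.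

The forecaster reasoned from the drawing alone. The naphthalene had to pass through the imidazole plane, and the rings were judged to stand almost at right angles at the start, as both sides of the bond were crowded. The crossing drawn looked like the milder option, with the large aryl group meeting little H8 and H5 meeting the peri hydrogen H2, whereas the opposite crossing would have cost far more. Even so, the forecaster saw strain: the aryl ring on C12 was thought to turn almost edge-on, letting C9 and the ring face slip past H8, while the bonds splayed outward and the naphthalene buckled a little. The collision of H5 and H2 was thought to be eased by the wide exterior angles of the five-membered ring. Likening the molecule to a biaryl with substantial contacts on both sides, softened by that ring and by bending, the forecaster settled on a moderate barrier. Attraction between the aryl face and the naphthalene was also thought to tilt the rings a little away from right angles at the minimum.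

Now the calculated path, read in the order of that reasoning. The angle between the two ring planes goes from about 75° in the starting form to 6° at the top of the barrier and to about 80° in the final form. The potential approximates ωB97M-V/def2-TZVPD. The group joined through C9-C12 turns as well. Next come the contacts at the crossing. Where C12 passes C8, the nearest approach is C9···H8 at 2.18 Å. Where C5 passes C3, H5···H2 closes to 1.70 Å at the top of the barrier. The geometry around the moving bond completes the picture. At the top of the barrier N4-C10 measures 1.44 Å; it is 1.43 Å in the starting form and 1.43 Å in the final form. The angle C12-N4-C10 is 128° at all three points. The torsion C12-N4-C10-C3 is 173° at the top of the barrier.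

Finally, your question about the cost. Energies are gas-phase electronic energy, measured from the starting form. The passage comes to a 20.5 kcal/mol barrier. The path was followed from a single starting conformer. The end minus the start is 0.0 kcal/mol, too little to call one the lower.

Now the verdicts. The guess of 13.5 kcal/mol for the barrier turned out 7.0 kcal/mol too low. For the twist at the start the forecast came to 74°, about 1° too narrow.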